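`COC[N:5]=[N+:6]=[N-:9].CS(=O)(=O)[C:2](C)=[CH2:8]`

What does the group on C2 do to the barrier of this azide addition when a methylsulfonyl group takes the place of a formyl group?

The methylsulfonyl member is drawn as `COC[N:5]=[N+:6]=[N-:9].CS(=O)(=O)[C:2](C)=[CH2:8]>>COC[N:5]1[N:6]=[N:9][CH2:8][C@:2]1(C)S(C)(=O)=O`. Its alkene `CS(=O)(=O)[C:2](C)=[CH2:8]` carries a methyl group and the methylsulfonyl group on C2, and C8 is a bare methylene end. The formyl member has the alkene `C[C:2](C=O)=[CH2:8]`, with a formyl group in that place on C2. The azide `COC[N:5]=[N+:6]=[N-:9]` serves both members, with a methoxymethyl group on N5 and N9 at its free end. N5-C2 forms and N9-C8 forms, and the product holds a ring of five atoms. The varied group sits directly on C2, an atom that gains a bond.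

From these structures the forecaster reasoned that the barrier would depend mainly on how far the group on C2 would pull down the empty orbital of the alkene. The forecaster expected the formyl group to pull that orbital down strongly through conjugation. It expected the methylsulfonyl group to pull it down less and to need more distortion where N5 approaches C2. The forecaster concluded that the formyl member would have the lower barrier by a moderate amount.

Unless the sentence names something else, read every energy as electronic energy at ωB97M-V/def2-TZVP on geometries from B3LYP-D3(BJ)/def2-SVP in the gas phase and every barrier as measured from the separated molecules. The blind forecast that the formyl member would have the lower barrier does not hold: the barrier in electronic energy above the separated molecules at ωB97M-V/def2-TZVP//B3LYP-D3(BJ)/def2-SVP in the gas phase for the formyl member, 19.1 kcal/mol, is higher than that for the methylsulfonyl member, 16.7 kcal/mol. As for the size of the gap, the blind forecast of 2.5 kcal/mol for the gap by which the formyl member would lie below the other, both barriers taken in electronic energy above the separated molecules at ωB97M-V/def2-TZVP//B3LYP-D3(BJ)/def2-SVP in the gas phase, came out 4.9 kcal/mol too large. In the calculation, the barrier in electronic energy above the separated molecules at ωB97M-V/def2-TZVP//B3LYP-D3(BJ)/def2-SVP in the gas phase of the methylsulfonyl member lies 2.4 kcal/mol below that of the formyl member.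

The group that was changed stands on C2, and N5-C2 is the bond to ask about next. Between the two transition states, N5-C2 at the transition state of the methylsulfonyl member, 2.12 Å, is shorter than that bond at the transition state of the formyl member, 2.17 Å. Then comes N9-C8, at the methylene end, and each member sets its two forming bonds side by side. N9-C8 at the transition state of the methylsulfonyl member, 2.02 Å, is shorter than N5-C2, 2.12 Å, and N5-C2 at the transition state of the formyl member, 2.17 Å, is longer than N9-C8, 2.02 Å.

For how far each bond has come, bond orders are Wiberg bond orders in the IAO basis, at B3LYP-D3(BJ)/def2-SVP. The two members are about the same in the N9-C8 distance, the share of its change in bond order that N5-C2 has made and the share of its change in bond order that N9-C8 has made, all at the transition state. On the position of the saddle point along the path, the transition state is early in both members. Where the step ends is a matter of the ring product: the reaction energy in electronic energy between the separate, relaxed molecules of the two sides at ωB97M-V/def2-TZVP//B3LYP-D3(BJ)/def2-SVP in the gas phase for the formyl member, -28.1 kcal/mol, is higher than that for the methylsulfonyl member, -33.0 kcal/mol. Last comes a second pair of barriers: the barrier in electronic energy above the separated molecules at B3LYP-D3(BJ)/def2-SVP in the gas phase for the formyl member, 12.2 kcal/mol, is higher than that for the methylsulfonyl member, 8.1 kcal/mol.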